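`CC[CH:7]=[N+:8]=[N-:3].c1coc(C[C:9]#[CH:4])n1`

Two bonds have to be made on this board, C7-C9 and N3-C4, in the reaction `CC[CH:7]=[N+:8]=[N-:3].c1coc(C[C:9]#[CH:4])n1>>CC[C@@H:7]1[N:8]=[N:3][CH:4]=[C:9]1Cc1ncco1`. Nothing in the drawing comes apart outright: C7-N8 drops to a single bond, and C9-C4 drops to a double bond.

Let us read the partners slowly. In the diazo compound `CC[CH:7]=[N+:8]=[N-:3]`, C7 carries an ethyl group and a hydrogen and is double-bonded to N8. N8 bears the formal plus charge, and N3, at the end of the chain, bears the formal minus charge. In the alkyne `c1coc(C[C:9]#[CH:4])n1`, C4 is the terminal carbon with its hydrogen, and C9 carries the methylene group that links the triple bond to the oxazole ring.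

Now we draw the right-hand side, `CC[C@@H:7]1[N:8]=[N:3][CH:4]=[C:9]1Cc1ncco1`. It holds a new ring of five atoms, and going around it we meet C7, N8, N3, C4 and C9. C7 keeps its ethyl group and its hydrogen, C4 keeps its hydrogen, and C9 still carries the methylene group with the oxazole ring. We write N8 and N3 with a double bond between them, and the formal charges are gone from both atoms.

The step drawn here, read from left to right, is a 1,3-dipolar cycloaddition of a diazo compound to an alkyne.

We agree on our terms here: energies are given in electronic energy at B3LYP-D3(BJ)/def2-SVP in the gas phase, unless something else is named, and a barrier is counted from the complex of the two partners. For the bonds, by bond order is meant the Wiberg bond order in the IAO basis. The path runs in one stage.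

We keep our eyes on C7-C9 and N3-C4 along the way, and in the calculation at 1% of the stretch of the path in which the bonds change the electronic energy at B3LYP-D3(BJ)/def2-SVP in the gas phase is 8.0 kcal/mol above the complex of the two partners, with C7-C9 at 2.66 Å (bond order 0.06), N3-C4 at 2.62 Å (0.06).

How high is the climb from the complex of the two partners? The calculation gives a barrier above the complex of the two partners, in electronic energy at B3LYP-D3(BJ)/def2-SVP in the gas phase that comes to 15.6 kcal/mol. Beside it we write a barrier above the complex of the two partners, in electronic energy at ωB97M-V/def2-TZVP//B3LYP-D3(BJ)/def2-SVP in the gas phase that comes to 17.8 kcal/mol.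

Where does the transition state lie? The transition state is reached at 32% of the stretch of the path in which the bonds change. Judged by how far the bond changes have come at the transition state, 26% on average (under 40% early, over 60% late), the transition state is early; the per cent of the stretch says where it lies on the way, which is another measure.

Now we look again at C7-C9 and N3-C4 on the board, and here at 98% of the stretch of the path in which the bonds change the electronic energy at B3LYP-D3(BJ)/def2-SVP in the gas phase is 43.5 kcal/mol below the complex of the two partners, with C7-C9 at 1.55 Å (bond order 0.98), N3-C4 at 1.56 Å (1.01). At 98% of that stretch the path is not yet at its end: the energy there lies 8.2 kcal/mol above the minimum at the product end of the path. The step as a whole comes out with a reaction energy of -51.7 kcal/mol between the minima at the two ends of the path, in electronic energy at B3LYP-D3(BJ)/def2-SVP in the gas phase.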